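I start with what is drawn. The first partner is `C[C-:4](C)/[NH+:6]=[N:8]/O`. C4 carries two methyl groups and a formal negative charge. Its neighbour N6 carries one hydrogen and a formal positive charge, and it is drawn with a double bond to N8. N8 holds a hydroxyl group. The second partner is `[H][H]`, two hydrogen atoms and the single bond that joins them.

Now the product, `C[CH:4](C)[NH:6][NH:8]O`. C4 has picked up Ha. N8 has picked up Hb. The formal charges are gone, and every bond in the chain from C4 to the oxygen is drawn single. I write down the bookkeeping and commit to it. C4-Ha forms. N8-Hb forms. Ha-Hb breaks. The two ends that take up hydrogen, C4 and N8, are separated by N6, so the dihydrogen molecule spans three atoms of the chain.

That leaves me with questions. How high is the climb? Where on the path does the transition state lie? Do the two new bonds to hydrogen change one after the other, or side by side? And how does the break of the dihydrogen bond relate to the new bond at nitrogen?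

I need conventions in place, and I fix them once. For energies, the level is B3LYP-D3(BJ)/def2-SVP in the gas phase and the energies are given in electronic energy, unless something else is named; a barrier is counted from the complex of the two partners. For the bonds, the bond orders are of Wiberg's kind, in the IAO basis.

Now I walk the path from the reactant end. I stop at a point on the climb and look at three things: how close Ha stands to C4, how close Hb stands to N8, and what holds Ha and Hb to each other. In the calculation, at 24% of the stretch of the path in which the bonds change the electronic energy at B3LYP-D3(BJ)/def2-SVP in the gas phase is 11.6 kcal/mol above the complex of the two partners, with C4-Ha at 2.07 Å (bond order 0.09), N8-Hb at 1.89 Å (0.12), Ha-Hb at 0.80 Å (0.86).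

I note those values and move on. The next thing to settle is the top of the climb. For the location, the transition state comes at 59% of the stretch of the path in which the bonds change. For the height, the computed path has a barrier in electronic energy above the complex of the two partners at B3LYP-D3(BJ)/def2-SVP in the gas phase that comes to 18.8 kcal/mol. A second treatment on the same geometry yields a barrier in electronic energy above the complex of the two partners at ωB97M-V/def2-TZVP//B3LYP-D3(BJ)/def2-SVP in the gas phase that comes to 20.3 kcal/mol.

How is the top to be classed? On that count, judged by how far the bond changes have come, the transition state is early.

Now the question of sequence. I take the two new bonds as a pair. Along the path N8-Hb and C4-Ha change together. Then I take the breaking bond with the new bond at nitrogen. Along the path Ha-Hb and N8-Hb change together. As for the overall form, the path has a single stage.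

One stop remains, close to the product end. There I look at the same three distances again, and at where the energy stands relative to the starting complex. The optimised path shows that at 98% of the stretch of the path in which the bonds change the electronic energy at B3LYP-D3(BJ)/def2-SVP in the gas phase is 16.2 kcal/mol below the complex of the two partners, with C4-Ha at 1.22 Å (bond order 0.85), N8-Hb at 1.07 Å (0.86), Ha-Hb at 1.60 Å (0.04).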